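`C[C:3]1(C)[CH2:8][C:4](=O)[CH2:6]1`

Four carbon atoms, C3, C8, C4 and C6, make up the ring of reacting atoms at the saddle point of this step, and all the bonds that change lie between them. In `C[C:3]1(C)[CH2:8][C:4](=O)[CH2:6]1` C3 carries two methyl groups, C4 is the carbonyl carbon, and C8 and C6 are the methylene groups that link them on either side. The step written as `C[C:3]1(C)[CH2:8][C:4](=O)[CH2:6]1>>C[C:3](C)=[CH2:8].O=[C:4]=[CH2:6]` divides this skeleton into two molecules. C3-C6 breaks and C8-C4 breaks. C3-C8 rises to a double bond and gives `C=C(C)C`, while C6-C4 rises to a double bond and gives `[CH2:6]=[C:4]=O`, in which C4 keeps its oxygen atom.

The saddle point and the minima on both sides of it were optimised at B3LYP-D3(BJ)/def2-SVP in the gas phase; every other level treated below is a single point on those geometries. Two questions are open for this case. How high is the barrier for the cleavage at each of the levels applied? And how does the energy of the separated fragments relative to the ketone come out at each of them? For what comes next, energies are given in electronic energy at B3LYP-D3(BJ)/def2-SVP in the gas phase, unless something else is named, and a barrier is counted from the minimum at the reactant end of the path.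

As to the height of the saddle point, the barrier in electronic energy above the minimum at the reactant end of the path in the gas phase, always with the saddle point and the minima on both sides as optimised at B3LYP-D3(BJ)/def2-SVP, comes to 43.9 kcal/mol at B3LYP-D3(BJ)/def2-SVP, 44.4 kcal/mol at B3LYP/def2-SVP and 47.9 kcal/mol at M06-2X/def2-TZVP.

The reaction energies are taken in the same order of levels. At the geometry's own level the calculation finds a reaction energy of 20.9 kcal/mol in electronic energy between the minima at the two ends of the path at B3LYP-D3(BJ)/def2-SVP in the gas phase. Leaving out the dispersion term yields a reaction energy of 19.6 kcal/mol in electronic energy between the minima at the two ends of the path at B3LYP/def2-SVP//B3LYP-D3(BJ)/def2-SVP in the gas phase. The third level yields a reaction energy of 19.2 kcal/mol in electronic energy between the minima at the two ends of the path at M06-2X/def2-TZVP//B3LYP-D3(BJ)/def2-SVP in the gas phase.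

What remains is the size of each shift in the barrier against the level of the geometry. For the dispersion term, at B3LYP-D3(BJ)/def2-SVP, in electronic energy, the D3(BJ) dispersion term moves the barrier, counted from the minimum at the reactant end of the path, by 0.5 kcal/mol, which counts as about the same. For the third level, going from B3LYP-D3(BJ)/def2-SVP to M06-2X/def2-TZVP//B3LYP-D3(BJ)/def2-SVP, in electronic energy in the gas phase, raises the barrier, counted from the minimum at the reactant end of the path, by 4.0 kcal/mol.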